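Student: Given only the drawn structures of this rearrangement, how high a barrier and what kind of saddle point would somebody forecast, and what does the calculation give?

Tutor: The forecaster thought at once of a shift of a carbon group from one terminus of a three-carbon unit to the other. It reasoned that the saddle point should be a four-membered arrangement with the migrating carbon bridging both termini. Let me put the structures beside that thought. The reactant is `[H]/N=[C:8](/C)[CH:3](N)[CH:5]=[C:7]=O` and the product is `[H]/N=[C:8](/C)[C:7](=O)/[CH:5]=[CH:3]\N`. In the reactant C8, the imine carbon that carries the methyl group, is bonded to C3, and C3 carries the amino group and is bonded to C5. C5 is double-bonded to C7, the ketene carbon that carries the oxygen. Between reactant and product C8-C3 breaks and C7-C8 forms. C7-C5 drops to a single bond, and C5-C3 rises to a double bond. The reacting atoms C8, C3, C5 and C7 make a ring of four atoms at the saddle point.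

On the barrier, the forecaster reasoned that shifts of this kind would normally be costly. It expected the substituents to reduce the cost. The forecaster argued that the amino group would push electron density into the breaking bond. It thought that the ketene carbon would welcome a nucleophilic carbon. The forecaster pictured the imine carbon as able to carry partial charge of either sign, so it expected a polarised saddle point. It concluded that the barrier should be that of a moderately demanding thermal rearrangement.

On the look of the saddle point, the forecaster judged that the product would be much more stable than the reactant, since it expected a ketene to be high in energy and a conjugated ketone with an amino-substituted double bond to be low. The forecaster inferred that the transition state should be early. It expected the breaking bond to be only somewhat stretched and the forming bond to be still long.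

Now the calculation, geometry to begin with. The saddle point shows 2.16 Å for C8-C3 and 2.01 Å for C7-C8 at the transition state. A word on the quantities that come next: bond orders are Wiberg bond orders in the IAO basis and charges are IAO charges, at B3LYP-D3(BJ)/def2-SVP on the data set's geometries. The calculation gives a C8-C3 bond order of 0.35 at the transition state and a C7-C8 bond order of 0.40. For the two bonds of the carbon chain it gives a C7-C5 bond order of 1.52 and a C5-C3 bond order of 1.09. On how much each of the two migrating contacts has changed: C8-C3 has made 64% of its change in bond order, and C7-C8 has made 43% of its change in bond order. On the pair as a whole: the two forming and breaking bonds have made 53% of their change in bond order on average. The charges there include a charge of 0.35 e on C7 and a charge of 0.05 e on C8.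

For the energies a convention is needed: what follows is electronic energy at B3LYP-D3/TZVP in the gas phase wherever nothing else is named, with each barrier counted from the reactant as the data set optimised it on its own. Bond orders and charges are ours, at B3LYP-D3(BJ)/def2-SVP on the geometries of the RGD1 data set; the energies are that set's own, at B3LYP-D3/TZVP; the set assigned the saddle point to this reaction with a trained classifier, and it reports no path followed from it at a DFT level. The data set lists this step in the opposite direction: the side told here as the reactant is the one that it lists as the product, and the barrier told here is counted from the data set's own energies of the saddle point and of that side. The calculation gives a 48.5 kcal/mol barrier in electronic energy at B3LYP-D3/TZVP in the gas phase (above the reactant as the data set optimised it on its own). For the balance between the two sides it gives a reaction energy in electronic energy at B3LYP-D3/TZVP in the gas phase (between the molecules of the two sides, each as the data set optimised it on its own) that comes to -23.4 kcal/mol. For the back reaction it gives a reverse barrier in electronic energy at B3LYP-D3/TZVP in the gas phase (above the product as the data set optimised it on its own) that comes to 71.9 kcal/mol.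

That leaves the verdicts, item by item. On the barrier: the blind forecast of 28.0 kcal/mol for the barrier in electronic energy at B3LYP-D3/TZVP in the gas phase (above the reactant as the data set optimised it on its own) lies 20.5 kcal/mol under the calculated value. On the position of the saddle point: the blind forecast that the transition state would be early does not hold: this is a central transition state. On the breaking bond: the blind forecast of 2.05 Å for C8-C3 at the transition state is 0.11 Å shorter than the calculated value and counts as a hit. On the forming bond: the forecast of 2.15 Å for C7-C8 is 0.14 Å longer than the calculated value and counts as a hit.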